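Student: When the group on the end carbon of this diene changes, which member has the lowest barrier, and what else changes along with that barrier?

Tutor: Let us take it one step at a time and begin with the drawing, using the nitro member: `O=[N+]([O-])/[CH:5]=[CH:3]/[CH:9]=[CH2:7].C[C:2](C=O)=[CH2:8]>>C[C@@:2]1(C=O)[C@H:5]([N+](=O)[O-])[CH:3]=[CH:9][CH2:7][CH2:8]1`. The partner `[CH2:8]=[C:2](C)C=O` carries a methyl group and a formyl group on C2, and its neighbour C8 is a methylene end. In the diene `[CH2:7]=[CH:9]/[CH:3]=[CH:5]/[N+](=O)[O-]` the nitro group sits on C5, C7 is the methylene end at the far side, and C3 and C9 are the two inner carbons. Now count what has to change. Two bonds form, C7-C8 and C5-C2, and the reacting atoms make a ring of six atoms at the transition state. C3-C5, C7-C9 and C8-C2 each drop to a single bond, and C9-C3 rises to a double bond. The drawn product `C[C@:2]1(C=O)[CH2:8][CH2:7][CH:9]=[CH:3][C@H:5]1[N+](=O)[O-]` is a ring of six atoms that keeps one double bond, between C3 and C9.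

All of that is shared by the five members. The partner stays the same, and the one thing that differs is the group on C5. Beside the nitro member there are `[CH2:7]=[CH:9]/[CH:3]=[CH:5]/OC` with a methoxy group, `[CH2:7]=[CH:9]/[CH:3]=[CH:5]/SC` with a methylthio group, `[CH2:7]=[CH:9]/[CH:3]=[CH:5]/C` with a methyl group and `[CH2:7]=[CH:9]/[CH:3]=[CH:5]/C(F)(F)F` with a trifluoromethyl group. The drawings sort them by the atom that joins the group to C5. That atom is oxygen in the methoxy member, sulfur in the methylthio member and nitrogen in the nitro member, while the methyl and trifluoromethyl members are joined through carbon. In every member the group stands directly on a reacting atom, C5, and C2 across the new bond C5-C2 bears the methyl and formyl groups.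

Before any calculation, what might one say from these structures? The forecaster reasoned that the barrier would depend on how much electron density the diene can push towards its partner. It reasoned that the oxygen lone pair of the methoxy group would push hardest and would give the lowest barrier. The methylthio group was thought to do the same job through a sulfur lone pair with poorer overlap, and it should stand just behind methoxy. The methyl group should donate weakly and land in the middle. The forecaster expected that the trifluoromethyl group would pull density out of the diene and would clearly raise the barrier. The forecaster expected that the nitro group would drain the diene's terminal carbons most and would have the hardest path of all.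

Now to the calculation: the level is ωB97M-V/def2-TZVP//B3LYP-D3(BJ)/def2-SVP in the gas phase, the energies are given in electronic energy and a barrier is counted from the separated molecules, unless something else is named. The blind forecast that the barriers would rise in the order the methoxy member, the methylthio member, the methyl member, the trifluoromethyl member and the nitro member does not hold: in rising order of the barrier in electronic energy above the separated molecules at ωB97M-V/def2-TZVP//B3LYP-D3(BJ)/def2-SVP in the gas phase: the methylthio member, 15.4 kcal/mol; the methoxy member, 17.6 kcal/mol, and the nitro member, 17.7 kcal/mol, about the same; the methyl member, 19.1 kcal/mol, and the trifluoromethyl member, 19.5 kcal/mol, about the same. The series spans a range of 4.1 kcal/mol between the lowest and the highest value of the barrier in electronic energy above the separated molecules at ωB97M-V/def2-TZVP//B3LYP-D3(BJ)/def2-SVP in the gas phase in the series.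

Let us go through the candidates one quantity at a time, beginning with the reaction energies. In rising order of the reaction energy in electronic energy between the separate, relaxed molecules of the two sides at ωB97M-V/def2-TZVP//B3LYP-D3(BJ)/def2-SVP in the gas phase: the nitro member, -42.4 kcal/mol; the methylthio member, -41.1 kcal/mol, and the trifluoromethyl member, -41.1 kcal/mol, about the same; the methyl member, -40.0 kcal/mol; the methoxy member, -37.8 kcal/mol. Does the reaction energy go along with the barrier here?

Among the five members, in four of the seven pairs that differ in both, the lower barrier in electronic energy above the separated molecules at ωB97M-V/def2-TZVP//B3LYP-D3(BJ)/def2-SVP in the gas phase goes with the lower reaction energy between the separate, relaxed molecules of the two sides, in the other three with the higher: the two do not go one way together; in one further pair the barrier differs though the reaction energy does not.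

Next come the transition states themselves and the charges on their atoms. The charges are IAO charges and the bond orders are of Wiberg's kind, in the IAO basis, at B3LYP-D3(BJ)/def2-SVP. The transition state is early in all five members. Look at the new bond between the two methylene ends. In rising order of the length of C7-C8 at the transition state: the trifluoromethyl member, 1.98 Å; the methyl member, 2.02 Å, and the methylthio member, 2.02 Å, and the methoxy member, 2.03 Å, and the nitro member, 2.03 Å, about the same. Now take both new bonds in two members, the nitro one and the trifluoromethyl one. C5-C2 at the transition state of the nitro member, 2.69 Å, is longer than C7-C8, 2.03 Å, and C7-C8 at the transition state of the trifluoromethyl member, 1.98 Å, is shorter than C5-C2, 2.78 Å. For the methylthio member, the optimised structure has 2.02 Å for C7-C8 and 2.76 Å for C5-C2 at the transition state of the methylthio member, and at the transition state of the methylthio member, C7-C8 is further along than C5-C2.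

Turn now to C5, the atom that carries the varied group. In rising order of the charge on C5 at the transition state: the methylthio member, -0.25 e; the trifluoromethyl member, -0.21 e; the nitro member, -0.12 e, and the methyl member, -0.10 e, about the same; the methoxy member, 0.09 e. Does the charge on C5 go along with the barrier?

Among the five members, in four of the seven pairs that differ in both, the lower barrier in electronic energy above the separated molecules at ωB97M-V/def2-TZVP//B3LYP-D3(BJ)/def2-SVP in the gas phase goes with the more negative charge on C5 at the transition state, in the other three with the more positive: the two do not go one way together; in one further pair the barrier differs though that charge does not.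

The next atom is C2, the partner of C5 in the new bond C5-C2. In rising order of the charge on C2 at the transition state: the methoxy member, -0.07 e, and the methylthio member, -0.06 e, and the methyl member, -0.05 e, about the same; the trifluoromethyl member, -0.02 e, and the nitro member, 0.00 e, about the same. Does the charge on C2 go along with the barrier?

Among the five members, in three of the four pairs that differ in both, the lower barrier in electronic energy above the separated molecules at ωB97M-V/def2-TZVP//B3LYP-D3(BJ)/def2-SVP in the gas phase goes with the more negative charge on C2 at the transition state, in the other one with the less negative; in four further pairs the barrier differs though that charge does not.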